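Six atoms make up the ring in which the bonds change today, and you can trace them in the labelled reaction: `C1CO[B:7]([CH2:1][C:6]#[C:4]C2CC2)O1.[CH2:2]=[O:8]>>C1CO[B:7]([O:8][CH2:2][C:4](C2CC2)=[C:6]=[CH2:1])O1`. Walk round that ring with me: B7, C1, C6, C4, C2, O8, and back to B7. As drawn, from left to right, this step is a propargylboration of an aldehyde, in which the far end of the triple bond takes the carbonyl carbon over a ring of six. What must happen, reading the two sides of the arrow? Two bonds form, C4-C2 and B7-O8, and one breaks, C1-B7. C6-C1 gains double-bond character. O8-C2 drops to a single bond. C4-C6 is drawn triple on the left and double on the right. The cyclopropyl group stays on C4, and B7 stays in its ring with two oxygens.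

So one saddle point lies between these two sides. How high is it? And which of its several correct numbers are you quoting when you say "the barrier"? Let us go through them.

Before any number, fix the convention: the level is ωB97M-V/def2-TZVP//B3LYP-D3(BJ)/def2-SVP in the gas phase, the energies are given in electronic energy and a barrier is counted from the separated molecules, unless something else is named. Start at the bare energy, where the step has a barrier that comes to 2.3 kcal/mol in electronic energy above the separated molecules at ωB97M-V/def2-TZVP//B3LYP-D3(BJ)/def2-SVP in the gas phase. What comes with the zero-point term? The calculation arrives at a barrier that comes to 5.0 kcal/mol in electronic energy with zero-point energy above the separated molecules at ωB97M-V/def2-TZVP//B3LYP-D3(BJ)/def2-SVP in the gas phase. And enthalpy? There you read a barrier that comes to 3.2 kcal/mol in enthalpy above the separated molecules at ωB97M-V/def2-TZVP//B3LYP-D3(BJ)/def2-SVP in the gas phase.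

What is the free energy of activation? It is the work it takes, at fixed temperature and pressure, to bring the starting molecules up to the transition state, and it enters the rate constant. This step carries a barrier that comes to 20.3 kcal/mol in free energy (harmonic, 1 atm) above the separated molecules at ωB97M-V/def2-TZVP//B3LYP-D3(BJ)/def2-SVP in the gas phase. Change the treatment of the low modes and you get a barrier that comes to 18.7 kcal/mol in free energy (low modes after Grimme, 1 atm) above the separated molecules at ωB97M-V/def2-TZVP//B3LYP-D3(BJ)/def2-SVP in the gas phase. What about the standard state? Go back to the harmonic treatment and the step shows a barrier that comes to 18.4 kcal/mol in free energy (harmonic, 1 M) above the separated molecules at ωB97M-V/def2-TZVP//B3LYP-D3(BJ)/def2-SVP in the gas phase. Take both changes at once and you have a barrier that comes to 16.8 kcal/mol in free energy (low modes after Grimme, 1 M) above the separated molecules at ωB97M-V/def2-TZVP//B3LYP-D3(BJ)/def2-SVP in the gas phase.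

Next question: from where do you count? Two partners can meet before they react, and that encounter offers you a second zero. Move the zero there and the step has a barrier that comes to 9.3 kcal/mol in electronic energy above the complex of the two partners at ωB97M-V/def2-TZVP//B3LYP-D3(BJ)/def2-SVP in the gas phase. The same move for the free energy gives a barrier that comes to 14.3 kcal/mol in free energy (harmonic, 1 atm) above the complex of the two partners at ωB97M-V/def2-TZVP//B3LYP-D3(BJ)/def2-SVP in the gas phase. How far apart do the two zeros lie? Counted from the complex of the two partners the barrier in electronic energy at B3LYP-D3(BJ)/def2-SVP in the gas phase is 9.7 kcal/mol higher than counted from the separated molecules. One caution: in a basis of this size each partner borrows the other's basis functions once the two are close, which lowers the complex and the transition state by a few kcal/mol against the separated molecules (basis-set superposition).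

Where does the step lead? The path has a reaction energy that comes to -39.0 kcal/mol in electronic energy between the minima at the two ends of the path at B3LYP-D3(BJ)/def2-SVP in the gas phase. It also has a reaction energy that comes to -38.4 kcal/mol in electronic energy between the minima at the two ends of the path at ωB97M-V/def2-TZVP//B3LYP-D3(BJ)/def2-SVP in the gas phase.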